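Notes to self on the ring closure of `C/[CH:1]=[C:6](C)\[C:3](N)=[CH:9]/O` to `C[CH:1]1[C:6](C)=[C:3](N)[CH:9]1O`. Start with what the drawing tells me. The reacting atoms are four carbons in a row: C1, C6, C3, C9. C1 is a chain end that carries a methyl group and a hydrogen. C6 next to it carries a methyl group. C3 carries the amino group. C9 is the other chain end, with the hydroxyl group and a hydrogen on it. In the reactant the double bonds are drawn between C6 and C1 and between C3 and C9, with a single bond from C3 to C6 in the middle.

Now the bookkeeping. C9-C1 forms, and this is the only new bond of the step. C6-C1 drops to a single bond. C3-C9 drops to a single bond. C3-C6 rises to a double bond. The product as drawn is a four-membered carbon ring, with the amino group and one methyl group on the ring double bond, and the hydroxyl group and the other methyl group on the two saturated ring carbons. At the saddle point the reacting atoms form a ring of four atoms, the same C1, C6, C3 and C9.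

The saddle point and the minima on both sides were optimised at B3LYP-D3(BJ)/def2-SVP; every other level here is a single point on those geometries. Questions I want answered before I quote any barrier for this step: how high is the climb at the geometry's own level? What does each of the other levels give for it? What does the dispersion term do to it? And what is the reaction energy at each level?

Convention for everything that follows: barriers are counted from the minimum at the reactant end of the path; unless something else is named they are given in electronic energy, in the gas phase, at B3LYP-D3(BJ)/def2-SVP.

Barriers, going through the levels by name: the barrier in electronic energy above the minimum at the reactant end of the path in the gas phase, always with the saddle point and the minima on both sides as optimised at B3LYP-D3(BJ)/def2-SVP, comes to 48.8 kcal/mol at B3LYP-D3(BJ)/def2-SVP, 48.5 kcal/mol at B3LYP/def2-SVP, 53.4 kcal/mol at M06-2X/def2-TZVP and 51.6 kcal/mol at ωB97M-V/def2-TZVP.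

Reaction energies get their own paragraph. The geometry's own level yields a 5.3 kcal/mol reaction energy in electronic energy between the minima at the two ends of the path at B3LYP-D3(BJ)/def2-SVP in the gas phase. With the dispersion term left out I get a 3.9 kcal/mol reaction energy in electronic energy between the minima at the two ends of the path at B3LYP/def2-SVP//B3LYP-D3(BJ)/def2-SVP in the gas phase. Next in the list comes a 4.5 kcal/mol reaction energy in electronic energy between the minima at the two ends of the path at M06-2X/def2-TZVP//B3LYP-D3(BJ)/def2-SVP in the gas phase. The remaining entry is a 2.4 kcal/mol reaction energy in electronic energy between the minima at the two ends of the path at ωB97M-V/def2-TZVP//B3LYP-D3(BJ)/def2-SVP in the gas phase.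

Now the shifts against the geometry's own level, same order. On the dispersion term: at B3LYP-D3(BJ)/def2-SVP, in electronic energy, the D3(BJ) dispersion term moves the barrier, counted from the minimum at the reactant end of the path, by 0.4 kcal/mol, which counts as about the same. Next level: in electronic energy in the gas phase, the change from B3LYP-D3(BJ)/def2-SVP to M06-2X/def2-TZVP//B3LYP-D3(BJ)/def2-SVP raises the barrier, counted from the minimum at the reactant end of the path, by 4.5 kcal/mol. And the remaining one: in electronic energy in the gas phase, the change from B3LYP-D3(BJ)/def2-SVP to ωB97M-V/def2-TZVP//B3LYP-D3(BJ)/def2-SVP raises the barrier, counted from the minimum at the reactant end of the path, by 2.7 kcal/mol.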